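We stand at the board and read the neighbours of the reacting atoms off the drawing: `C1CCC(N2[CH2:6][CH:4]=[CH:9][CH2:5]2)C1>>C1CCC(n2[cH:6][cH:4][cH:9][cH:5]2)C1.[H][H]`. C6 carries H6 and C5 carries H5, and each of these two carbons is bonded to the ring nitrogen, which bears the cyclopentyl group. C6 also has C4 as a neighbour and C5 has C9, and C4 and C9 are the two carbons of the double bond in the five-membered ring. Two bonds break, H6-C6 and C5-H5, and one new bond forms, H6-H5. On the right-hand side C6-C4 and C9-C5 each gain double-bond character, and C4-C9 drops to a single bond.

As drawn, from left to right, this step is a loss of dihydrogen from a five-membered ring (a 1,4-elimination across the ring).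

We take our structures from optimisation at B3LYP-D3(BJ)/def2-SVP: the saddle point and the minima on both sides are optimised there, and every other level we write up is a single point on those structures. So we have three questions on the board. How high is the saddle point for this step? What number does each of the other levels give for it? And where do the two products lie against the reactant?

Energies are given in electronic energy at B3LYP-D3(BJ)/def2-SVP in the gas phase and a barrier is counted from the reactant at its lowest located minimum, unless something else is named. For our starting figure, the calculation has a barrier that comes to 45.7 kcal/mol in electronic energy above the reactant at its lowest located minimum at B3LYP-D3(BJ)/def2-SVP in the gas phase. A second basis set brings us a barrier that comes to 46.5 kcal/mol in electronic energy above the reactant at its lowest located minimum at B3LYP-D3(BJ)/def2-TZVP//B3LYP-D3(BJ)/def2-SVP in the gas phase. With a different functional and a different basis set, we write down a barrier that comes to 49.3 kcal/mol in electronic energy above the reactant at its lowest located minimum at M06-2X/6-311+G(d,p)//B3LYP-D3(BJ)/def2-SVP in the gas phase. Our last entry, a different functional on the first basis set, is a barrier that comes to 44.7 kcal/mol in electronic energy above the reactant at its lowest located minimum at PBE0-D3(BJ)/def2-SVP//B3LYP-D3(BJ)/def2-SVP in the gas phase.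

Now we turn to the far end of the path, `c1ccn(C2CCCC2)c1` and `[H][H]`. In the column for the geometry's own level we enter a reaction energy that comes to 3.7 kcal/mol in electronic energy between the separate, relaxed molecules of the two sides at B3LYP-D3(BJ)/def2-SVP in the gas phase. The second basis set brings a reaction energy that comes to 2.6 kcal/mol in electronic energy between the separate, relaxed molecules of the two sides at B3LYP-D3(BJ)/def2-TZVP//B3LYP-D3(BJ)/def2-SVP in the gas phase. Next on the board stands a reaction energy that comes to 5.3 kcal/mol in electronic energy between the separate, relaxed molecules of the two sides at M06-2X/6-311+G(d,p)//B3LYP-D3(BJ)/def2-SVP in the gas phase. The final entry in this column is a reaction energy that comes to 6.7 kcal/mol in electronic energy between the separate, relaxed molecules of the two sides at PBE0-D3(BJ)/def2-SVP//B3LYP-D3(BJ)/def2-SVP in the gas phase.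

Let us go back to the barriers and set each one beside our starting figure, in the order we wrote them. We begin with the second basis set: in electronic energy in the gas phase, the change from B3LYP-D3(BJ)/def2-SVP to B3LYP-D3(BJ)/def2-TZVP//B3LYP-D3(BJ)/def2-SVP moves the barrier, counted from the reactant at its lowest located minimum, by 0.8 kcal/mol: the two values count as about the same. For the next entry, in electronic energy in the gas phase, the change from B3LYP-D3(BJ)/def2-SVP to M06-2X/6-311+G(d,p)//B3LYP-D3(BJ)/def2-SVP raises the barrier, counted from the reactant at its lowest located minimum, by 3.6 kcal/mol. And for the last entry, in electronic energy in the gas phase, the change from B3LYP-D3(BJ)/def2-SVP to PBE0-D3(BJ)/def2-SVP//B3LYP-D3(BJ)/def2-SVP moves the barrier, counted from the reactant at its lowest located minimum, by 1.0 kcal/mol: the two values count as about the same.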